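Student: Which bonds have to be made and broken when these two molecules react?

Tutor: Start from the labels on the drawn reaction, `C[c:2]1[n:3][cH:9][cH:7][n:11][n:1]1.C[C:5](C1CC1)=[CH2:8]>>C[C@:2]12[N:3]=[CH:9][C@H:7]([N:11]=[N:1]1)[CH2:8][C@@:5]2(C)C1CC1`. As drawn, from left to right, this step is a Diels-Alder reaction of an azine with an alkene. Two bonds form, C2-C5 and C7-C8, and none breaks. The azine, `C[c:2]1[n:3][cH:9][cH:7][n:11][n:1]1`, is a six-membered ring of three nitrogen and three carbon atoms. In that ring, N1 and N11 are neighbours, N3 lies between C2 and C9, and C2 and C7 stand opposite each other. C2 carries a methyl group and C7 carries one hydrogen. The alkene, `[CH2:8]=[C:5](C)C1CC1`, has its double bond between C5 and C8. C5 carries a methyl group and a cyclopropyl group, and C8 carries two hydrogens. In the product, `C[C@@:2]12[N:3]=[CH:9][C@@H:7]([CH2:8][C@@:5]1(C)C1CC1)[N:11]=[N:1]2`, C2 and C7 are joined by three bridges of two atoms each. One bridge is N1-N11, which rises to a double bond. Another is N3-C9, which also rises to a double bond. The third is C5-C8, which drops to a single bond. C2-N1, C2-N3, N11-C7 and C9-C7 each drop to a single bond. C5 now has four carbon neighbours: C2, C8, the methyl carbon and a cyclopropyl carbon.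

The comparison is of electronic energies in the gas phase; both levels are run on one set of geometries, from B3LYP-D3(BJ)/def2-SVP; reaction energies are differences between the separate, relaxed molecules of the two sides. This step's reaction energy is 2.0 kcal/mol at B3LYP/def2-SVP and -10.2 kcal/mol at B3LYP-D3(BJ)/def2-SVP; the shift is -12.2 kcal/mol; so the reaction energy changes sign with the level. Among the 586 steps counted for this class, shifts run from -12.3 kcal/mol to -8.6 kcal/mol in eight cases of ten, with a median of -10.4 kcal/mol; this step, one of those counted, lies inside that span. For a further step of this class, the reaction energy at B3LYP-D3(BJ)/def2-SVP is estimated as the one at B3LYP/def2-SVP less 10.4 kcal/mol; the margin is 1.9 kcal/mol (how far the span above reaches from its median); what the margin covers is the shift's spread among the counted steps, not the error of either level. For this step the rule yields 2.0 kcal/mol less 10.4 kcal/mol, that is -8.4 kcal/mol, where B3LYP-D3(BJ)/def2-SVP gives -10.2 kcal/mol, 1.8 kcal/mol away, inside the margin.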